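`O=[C:4]=[C:6](Cl)Cl.CC(C)C[C:8]#[C:9]C(F)(F)F`

The bonds to make are C6-C9 and C4-C8, and the reaction that calls for them is `O=[C:4]=[C:6](Cl)Cl.CC(C)C[C:8]#[C:9]C(F)(F)F>>CC(C)C[C:8]1=[C:9](C(F)(F)F)[C:6](Cl)(Cl)[C:4]1=O`. Nothing is cut outright. C6-C4 drops to a single bond, and C8-C9 is drawn triple on the left and double on the right. The step drawn here, read from left to right, is a [2+2] cycloaddition of a ketene with an alkyne to a cyclobutenone.

Look at what each carbon brings to the job. C4 carries the oxygen, and C6 carries the two chlorines. On the other partner, C8 bears the isobutyl group and C9 bears the trifluoromethyl group. The new bonds therefore tie the carbon with the chlorines to the carbon with the trifluoromethyl group, and the carbonyl carbon to the carbon with the isobutyl group. The drawn product has a four-membered ring.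

As someone who makes molecules, I want one number for the barrier of this step, and I am handed several. How high is the climb? From which starting point is it counted? What happens to the count when the same structures are scored by another method?

Unless something else is named, barriers are counted from the separated molecules and given in electronic energy, in the gas phase, at ωB97M-V/def2-TZVP//B3LYP-D3(BJ)/def2-SVP. The calculation gives the step a 23.0 kcal/mol barrier at ωB97M-V/def2-TZVP//B3LYP-D3(BJ)/def2-SVP in the gas phase, in electronic energy, above the separated molecules.

The separated molecules are one starting point. The two partners can also sit side by side as a complex at the reactant end of the path, and that minimum is a starting point of its own. The same saddle point then carries a 27.5 kcal/mol barrier at ωB97M-V/def2-TZVP//B3LYP-D3(BJ)/def2-SVP in the gas phase, in electronic energy, above the complex of the two partners. As for the distance between the two zeros, counted from the complex of the two partners the barrier in electronic energy at B3LYP-D3(BJ)/def2-SVP in the gas phase is 7.0 kcal/mol higher than counted from the separated molecules. Keep basis-set superposition in mind: with a double-zeta basis, partners that sit close use each other's basis functions, so the complex and the saddle point both come out a few kcal/mol too low relative to the separated molecules.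

Now for the method used to score the energy. How far does the count move when that method is swapped? In the calculation, one set of structures, the saddle point and the minima on both sides as optimised at B3LYP-D3(BJ)/def2-SVP, gives a barrier in electronic energy above the separated molecules in the gas phase of 14.8 kcal/mol at B3LYP-D3(BJ)/def2-SVP, 22.0 kcal/mol at M06-2X/6-311+G(d,p), 24.0 kcal/mol at M06-2X/def2-TZVP, 21.6 kcal/mol at ωB97X-D/6-311+G(d,p) and 23.0 kcal/mol at ωB97M-V/def2-TZVP. Set against the geometry's own level, the first comparison is this one: from B3LYP-D3(BJ)/def2-SVP to M06-2X/6-311+G(d,p)//B3LYP-D3(BJ)/def2-SVP the barrier, counted from the separated molecules, rises by 7.2 kcal/mol; both barriers are in electronic energy in the gas phase. With the second basis set for that same functional, from B3LYP-D3(BJ)/def2-SVP to M06-2X/def2-TZVP//B3LYP-D3(BJ)/def2-SVP the barrier, counted from the separated molecules, rises by 9.2 kcal/mol; both barriers are in electronic energy in the gas phase. The remaining comparison concerns the other functional on the first basis set: from B3LYP-D3(BJ)/def2-SVP to ωB97X-D/6-311+G(d,p)//B3LYP-D3(BJ)/def2-SVP the barrier, counted from the separated molecules, rises by 6.8 kcal/mol; both barriers are in electronic energy in the gas phase.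

Now to where the step leads. The step has a reaction energy of -52.5 kcal/mol at B3LYP-D3(BJ)/def2-SVP in the gas phase, in electronic energy, between the minima at the two ends of the path. It also has a reaction energy of -51.7 kcal/mol at ωB97M-V/def2-TZVP//B3LYP-D3(BJ)/def2-SVP in the gas phase, in electronic energy, between the minima at the two ends of the path.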